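The reactant `COC[C@H:1]([O:6][CH:8]=[CH2:7])[CH:4]=[CH2:9]` is an allyl vinyl ether. Its stereocentre C1 carries three groups besides hydrogen: a methoxymethyl group, the vinyl group made of C4 and C9, and the ether oxygen O6, which in turn bears the vinyl unit of C8 and C7. The methoxymethyl group takes no part in the bond changes; it stays on C1 throughout and is found on an alkene carbon in the product `COC/[CH:1]=[CH:4]/[CH2:9][CH2:7][CH:8]=[O:6]`, an aldehyde whose carbonyl group is built from C8 and O6.

Comparison of the two drawn structures fixes what has to happen. C7-C9 forms and O6-C1 breaks. C8-O6 rises to a double bond, and so does C1-C4. C7-C8 drops to a single bond, and C4-C9 drops to a single bond as well. The six reacting atoms make up a ring at the transition state, and the shape treated is the chair.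

From the structures alone, the forecaster reasoned that the methoxymethyl group would lend some stabilisation to the developing double bond at C1. It reasoned further that the weak inductive pull of this group should ease the cleavage at C1 (probably a mistake, as such a pull tends to hinder a cleavage that leaves the allyl fragment partly positive), and it expected the barrier to lie somewhat below that of the unsubstituted parent. The forecaster expected a single pass through the six-membered array, with no intermediate on the way. Bond breaking was expected to run ahead of bond making, since the forecaster pictured some charge separation between the two three-atom fragments. The saddle point should, in the forecaster's view, lie about midway in bond progress.

Two conventions are needed for what comes next. For the energies, unless something else is named, an energy here is an electronic energy at B3LYP-D3(BJ)/def2-SVP in the gas phase, and a barrier is counted from the minimum at the reactant end of the path. For the electronic descriptors, the charges are IAO charges and the bond orders are of Wiberg's kind, in the IAO basis.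

The path is followed from the reactant end, with attention on the bond that is made and the bond that is broken outright. On the way to the summit, at 24% of the stretch of the path in which the bonds change the electronic energy at B3LYP-D3(BJ)/def2-SVP in the gas phase is 20.5 kcal/mol above the minimum at the reactant end of the path, with C7-C9 at 2.56 Å (bond order 0.12), O6-C1 at 1.73 Å (0.66). As to the location of the summit, the transition state comes at 43% of the stretch of the path in which the bonds change, and at the transition state, C7-C9 is less advanced than O6-C1. The blind forecast that the transition state would be central holds: judged by how far the bond changes have come, the transition state is central.

The height of that summit is the next question. The optimised path has a barrier in electronic energy above the minimum at the reactant end of the path at B3LYP-D3(BJ)/def2-SVP in the gas phase that comes to 24.7 kcal/mol. A single-point evaluation on the same geometries yields a barrier in electronic energy above the minimum at the reactant end of the path at ωB97M-V/def2-TZVP//B3LYP-D3(BJ)/def2-SVP in the gas phase that comes to 30.8 kcal/mol. Regarding the height, the blind forecast of 27.0 kcal/mol for the barrier in electronic energy above the minimum at the reactant end of the path at B3LYP-D3(BJ)/def2-SVP in the gas phase was 2.3 kcal/mol too high.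

Beyond the summit the same distances remain the quantities to watch, now on the product side. In the calculation, at 75% of the stretch of the path in which the bonds change the electronic energy at B3LYP-D3(BJ)/def2-SVP in the gas phase is 13.3 kcal/mol above the minimum at the reactant end of the path, with C7-C9 at 1.97 Å (bond order 0.71), O6-C1 at 2.24 Å (0.11).

What remains is the timing of bond making and bond breaking, and then the form of the profile. The midpoint of each change can be located separately: O6-C1 is half changed at 38% of the stretch of the path in which the bonds change, and C7-C9 is half changed at 58% of that stretch. On the matter of sequence, the blind forecast that O6-C1 would change before C7-C9 along the path holds: along the path O6-C1 changes before C7-C9. For the profile as a whole, the forecast that the path would run in one stage holds: the path runs in one stage.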